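`COC/[CH:5]=[N+:3]1\CCC(=O)[N-:9]1.N#CC[N:4]=[CH2:6]`

Student: Can you walk me through this reaction, bond by bond, starting from the two molecules?

Tutor: Gladly. The bonds to make are C5-C6 and N9-N4, and you can read them off the drawing: `COC/[CH:5]=[N+:3]1\CCC(=O)[N-:9]1.N#CC[N:4]=[CH2:6]>>COC[C@H:5]1[N:3]2CCC(=O)[N:9]2[N:4](CC#N)[CH2:6]1`. Alongside those two, C5-N3 drops to a single bond, and C6-N4 drops to a single bond. Neither of these atom pairs comes apart in the drawing, and no drawn bond breaks.

Now read the left-hand molecule. It holds a five-membered ring made of N3, N9, a carbonyl carbon and two methylene carbons. N3 carries a formal plus charge, and N9, bonded to the carbonyl carbon, carries a formal minus charge. Outside the ring, N3 is double-bonded to C5, and C5 bears the methoxymethyl group. The right-hand molecule is small: C6 is a methylene end double-bonded to N4, and N4 bears the cyanomethyl group.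

Both new bonds link one molecule to the other: C5 and N9 come from the left, C6 and N4 from the right. A new five-membered ring therefore closes, made of C5, N3, N9, N4 and C6, and it shares N3 and N9 with the ring that was already there. The carbonyl group, the two ring methylene carbons and the cyano group stand as drawn on both sides, and the formal charges are gone from the drawn product.

As drawn, from left to right, this step is a 1,3-dipolar cycloaddition of an azomethine imine to an imine.

This way round is one of two ways in which these two partners could add; calculation alone does not settle which way such partners take in an experiment.

Now to the calculation, one place at a time. What follows is electronic energy at B3LYP-D3(BJ)/def2-SVP in the gas phase, with each barrier counted from the complex of the two partners, wherever nothing else is named. The bond orders are of Wiberg's kind, in the IAO basis.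

Keep your eye on the same four atoms, and watch C5-C6 and N9-N4: the point at 25% of the stretch of the path in which the bonds change has an electronic energy at B3LYP-D3(BJ)/def2-SVP in the gas phase of 14.9 kcal/mol above the complex of the two partners, with 2.09 Å for C5-C6 (bond order 0.36), 2.31 Å for N9-N4 (0.19).

Where does the transition state lie? The transition state lies at 31% of the stretch of the path in which the bonds change. There the reacting atoms form a ring of five atoms, and the arrangement is exo: the cyanomethyl group on N4 points away from N3, the dipole's middle atom.

How high does the transition state stand? The climb comes out as a barrier of 16.3 kcal/mol at B3LYP-D3(BJ)/def2-SVP in the gas phase, in electronic energy, above the complex of the two partners, and as a barrier of 19.6 kcal/mol at ωB97M-V/def2-TZVP//B3LYP-D3(BJ)/def2-SVP in the gas phase, in electronic energy, above the complex of the two partners.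

How far have the two forming bonds come at the transition state? Early or late is judged here by the bond orders: on average the two forming bonds have come 40% of their way at the transition state (early under 40%, late over 60%), which makes it central; the place on the way, in per cent of the stretch, is a second measure.

Along the path the bonds change in one stage.

Now return to C5-C6 and N9-N4 once more: the point at 99% of the stretch of the path in which the bonds change has an electronic energy at B3LYP-D3(BJ)/def2-SVP in the gas phase of 2.2 kcal/mol below the complex of the two partners, with 1.55 Å for C5-C6 (bond order 0.96), 1.48 Å for N9-N4 (0.91).

The point at 99% of that stretch is not the path's end: its energy stands 2.6 kcal/mol above the minimum at the product end of the path.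

The step has a -4.8 kcal/mol reaction energy at B3LYP-D3(BJ)/def2-SVP in the gas phase, in electronic energy, between the minima at the two ends of the path.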